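`C[N:6]1[C:9](C)([N:5](C)N)[CH:7]1N`

The bonds that change here lie in a ring of four atoms: N5, C9, N6 and C7. In the reactant `C[N:6]1[C:9](C)([N:5](C)N)[CH:7]1N` three of them, N6, C9 and C7, make up a three-membered ring with one nitrogen. N6 carries a methyl group. C9 carries a methyl group and, through N5, a hydrazine unit in which N5 holds a methyl group and an amino group. C7 carries a hydrogen and an amino group.

In the product `C/[N:6]=[C:9](/C)[CH:7](N)[N:5](C)N` the small ring is gone. N5 now stands on C7, and C9 is drawn with a double bond to N6. Reading one drawing against the other gives the list of changes. N5-C9 breaks. C7-N6 breaks, which opens the ring. C7-N5 forms, so the hydrazine nitrogen has shifted from one carbon to its neighbour. C9-N6 rises to a double bond. The whole thing is a shift of a nitrogen group between neighbouring carbons joined with a ring opening, in a single molecule on each side.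

What does the saddle point look like? How long are the three bonds that form or break, and which of them has changed the furthest? The geometry of the calculation shows N5-C9 at 1.69 Å and C7-N6 at 2.41 Å and C7-N5 at 2.16 Å at the transition state. Lengths of different bonds are awkward to weigh against each other, and bond orders help; by bond order is meant the Wiberg bond order in the IAO basis, by charge the IAO charge, at B3LYP-D3(BJ)/def2-SVP on the data set's geometries. For the ring bond the calculation gives a bond order of 0.16 for C7-N6 at the transition state, and for the bond that holds the hydrazine nitrogen to its old carbon it gives a bond order of 0.63 for N5-C9. The new bond shows a bond order of 0.27 for C7-N5.

How far has each come, as a share of its own change between reactant and product? For the ring opening, C7-N6 has made 87% of its change in bond order. Against the new bond, at the transition state, C7-N6 is further along than C7-N5, and against the old bond of the migrating nitrogen, at the transition state, N5-C9 is less advanced than C7-N6. What about the bond that is drawn double in the product? There the calculation gives a bond order of 1.29 for C9-N6 at the transition state. With the ring bond in this state, where does the charge sit on its two atoms? The calculation finds N6 with a charge of -0.54 e and C7 with a charge of 0.09 e. Does the saddle point as a whole look like one side or the other? On the calculation's count, on average the three forming and breaking bonds stand at 50% of their change in bond order, and this is a central transition state.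

Now the energies, and a word on the convention: barriers are counted from the reactant as the data set optimised it on its own; unless something else is named they are given in electronic energy, in the gas phase, at B3LYP-D3/TZVP. The energies are the RGD1 data set's own, at B3LYP-D3/TZVP; the set assigned the saddle point to this reaction with a trained classifier and reports no path followed from it at a DFT level; bond orders and charges are ours, at B3LYP-D3(BJ)/def2-SVP on the data set's geometries. The data set lists this step in the opposite direction: the side told here as the reactant is the one that it lists as the product, and the barrier told here is counted from the data set's own energies of the saddle point and of that side. How high is the climb? The calculation gives a 49.1 kcal/mol barrier in electronic energy at B3LYP-D3/TZVP in the gas phase (above the reactant as the data set optimised it on its own). How do the ring and the open imine compare? Between the two sides the calculation gives a -17.9 kcal/mol reaction energy in electronic energy at B3LYP-D3/TZVP in the gas phase (between the molecules of the two sides, each as the data set optimised it on its own). For the way back, from the open product to the three-membered ring, it gives a reverse barrier of 67.0 kcal/mol in electronic energy at B3LYP-D3/TZVP in the gas phase (above the product as the data set optimised it on its own).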